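`CC(C)[C:8]1=[CH:1][C:9](=O)[C@@H:2]1C#N`

Question: for the step below, which numbers can be quoted as "the barrier" of its one saddle point, and how do they stand beside each other?

The reactant is built on a four-membered ring. C8 carries the isopropyl group and a double bond to C1. C9 carries the carbonyl oxygen and stands between C1 and C2. C2 carries the cyano group and one hydrogen, is bonded to C8, and is drawn as a stereocentre. The step as drawn is `CC(C)[C:8]1=[CH:1][C:9](=O)[C@@H:2]1C#N>>CC(C)/[C:8]([CH:1]=[C:9]=O)=[CH:2]/C#N`.

As drawn, from left to right, this step is an electrocyclic ring opening of a cyclobutenone to a vinylketene.

Reading the two sides against each other, C9-C2 breaks, C8-C2 rises to a double bond, C1-C8 drops to a single bond and C9-C1 rises to a double bond. The isopropyl group stays on C8, the cyano group stays on C2, and the oxygen stays on C9.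

Three questions are open. How high is the saddle point above the reactant? What happens to that figure when the kind of energy is exchanged? What happens to it when the same geometries are evaluated at other levels?

Unless something else is named, an energy here is an electronic energy at ωB97M-V/def2-TZVP on geometries from B3LYP-D3(BJ)/def2-SVP in the gas phase, and a barrier is counted from the minimum at the reactant end of the path. The calculation arrives at a 25.4 kcal/mol barrier in electronic energy above the minimum at the reactant end of the path at ωB97M-V/def2-TZVP//B3LYP-D3(BJ)/def2-SVP in the gas phase.

Take the kinds of energy in turn, starting from this bare electronic energy. Zero-point energy is the vibrational energy that a molecule retains even in its lowest vibrational state. With that term included, the step shows a 24.0 kcal/mol barrier in electronic energy with zero-point energy above the minimum at the reactant end of the path at ωB97M-V/def2-TZVP//B3LYP-D3(BJ)/def2-SVP in the gas phase. For enthalpy the figure is a 24.0 kcal/mol barrier in enthalpy above the minimum at the reactant end of the path at ωB97M-V/def2-TZVP//B3LYP-D3(BJ)/def2-SVP in the gas phase. Free energy comes next, with a 24.1 kcal/mol barrier in free energy (harmonic, 1 atm) above the minimum at the reactant end of the path at ωB97M-V/def2-TZVP//B3LYP-D3(BJ)/def2-SVP in the gas phase. The treatment of the low modes is the next choice, and it gives a 24.1 kcal/mol barrier in free energy (low modes after Grimme, 1 atm) above the minimum at the reactant end of the path at ωB97M-V/def2-TZVP//B3LYP-D3(BJ)/def2-SVP in the gas phase. The standard state is the last choice, and the step then has a 24.1 kcal/mol barrier in free energy (harmonic, 1 M) above the minimum at the reactant end of the path at ωB97M-V/def2-TZVP//B3LYP-D3(BJ)/def2-SVP in the gas phase. With both choices made, the step has a 24.1 kcal/mol barrier in free energy (low modes after Grimme, 1 M) above the minimum at the reactant end of the path at ωB97M-V/def2-TZVP//B3LYP-D3(BJ)/def2-SVP in the gas phase.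

The same walk can be taken at the level of the geometry optimisation. There, going from electronic energy to electronic energy with zero-point energy at B3LYP-D3(BJ)/def2-SVP in the gas phase lowers the barrier, counted from the minimum at the reactant end of the path, by 1.4 kcal/mol. For the free energy, going from electronic energy to free energy (harmonic, 1 atm) at B3LYP-D3(BJ)/def2-SVP in the gas phase lowers the barrier, counted from the minimum at the reactant end of the path, by 1.3 kcal/mol.

Now the geometries stay fixed and only the evaluation of the energy is exchanged. The barrier in electronic energy above the minimum at the reactant end of the path in the gas phase, always with the saddle point and the minima on both sides as optimised at B3LYP-D3(BJ)/def2-SVP, comes to 22.3 kcal/mol at B3LYP-D3(BJ)/def2-SVP, 23.2 kcal/mol at B3LYP/6-31G(d), 25.1 kcal/mol at M06-2X/6-311+G(d,p), 26.7 kcal/mol at ωB97X-D/6-311+G(d,p) and 25.4 kcal/mol at ωB97M-V/def2-TZVP.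

Each of these levels can then be placed beside the one that supplied the geometries. Starting with the first of them, set against B3LYP-D3(BJ)/def2-SVP, B3LYP/6-31G(d)//B3LYP-D3(BJ)/def2-SVP moves the barrier, counted from the minimum at the reactant end of the path, by 0.8 kcal/mol, which counts as about the same, both in electronic energy in the gas phase. Next, set against B3LYP-D3(BJ)/def2-SVP, M06-2X/6-311+G(d,p)//B3LYP-D3(BJ)/def2-SVP raises the barrier, counted from the minimum at the reactant end of the path, by 2.8 kcal/mol, both in electronic energy in the gas phase. Then, set against B3LYP-D3(BJ)/def2-SVP, ωB97X-D/6-311+G(d,p)//B3LYP-D3(BJ)/def2-SVP raises the barrier, counted from the minimum at the reactant end of the path, by 4.3 kcal/mol, both in electronic energy in the gas phase.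

Where does the step lead?

The step has a reaction energy of -7.3 kcal/mol in electronic energy between the minima at the two ends of the path at B3LYP-D3(BJ)/def2-SVP in the gas phase.

It also has a reaction energy of -4.0 kcal/mol in electronic energy between the minima at the two ends of the path at ωB97M-V/def2-TZVP//B3LYP-D3(BJ)/def2-SVP in the gas phase.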